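`CC(=O)[C:8]#[N+:2][S-:9].Cc1ccc(S(=O)(=O)[C:1]#[N:6])cc1`

Look at the two molecules as drawn, and start with what sits on the atoms that react. In the first molecule, C8 carries an acetyl group and is triple-bonded to N2. N2 bears a formal positive charge and holds S9, the end atom, which bears a formal negative charge. And the partner? There, C1 carries a sulfonyl group, whose sulfur holds a methyl-substituted benzene ring, and C1 is triple-bonded to N6.

Now you can write the whole step: `CC(=O)[C:8]#[N+:2][S-:9].Cc1ccc(S(=O)(=O)[C:1]#[N:6])cc1>>CC(=O)[c:8]1[n:2][s:9][c:1](S(=O)(=O)c2ccc(C)cc2)[n:6]1`

The step drawn here, read from left to right, is a 1,3-dipolar cycloaddition of a nitrile sulfide to a cyano group.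

Which bonds have to form? Follow the labels across the arrow: C8-N6 forms, and S9-C1 forms. That makes two new bonds. The product holds a five-membered ring with one sulfur and two nitrogens in it.

Where do the structures of this path come from? The saddle point and the minima on both sides were optimised at B3LYP-D3(BJ)/def2-SVP, and every other level is a single point on those geometries. That leaves you two open questions. How high is the barrier to these two new bonds? And by how much does that number differ from one level to another?

Before any energy, you need the convention: here the level is B3LYP-D3(BJ)/def2-SVP in the gas phase, energies are told in electronic energy and a barrier is measured from the complex of the two partners, save where something else is named.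

Take the shifts in turn, beginning with a change of basis set alone. Going from B3LYP-D3(BJ)/def2-SVP to B3LYP-D3(BJ)/6-31G(d)//B3LYP-D3(BJ)/def2-SVP, in electronic energy in the gas phase, moves the barrier, counted from the complex of the two partners, by 0.3 kcal/mol: the two values count as about the same. Stay with that basis set for the next level. Going from B3LYP-D3(BJ)/def2-SVP to B3LYP/6-31G(d)//B3LYP-D3(BJ)/def2-SVP, in electronic energy in the gas phase, raises the barrier, counted from the complex of the two partners, by 1.4 kcal/mol. Now return to the original basis set and change to another functional. Going from B3LYP-D3(BJ)/def2-SVP to PBE0-D3(BJ)/def2-SVP//B3LYP-D3(BJ)/def2-SVP, in electronic energy in the gas phase, lowers the barrier, counted from the complex of the two partners, by 1.1 kcal/mol. The last level has a different functional and a different basis set. Going from B3LYP-D3(BJ)/def2-SVP to M06-2X/def2-TZVP//B3LYP-D3(BJ)/def2-SVP, in electronic energy in the gas phase, raises the barrier, counted from the complex of the two partners, by 3.5 kcal/mol.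

What are the barriers themselves? Keep the same order of levels. The series opens with a 4.3 kcal/mol barrier in electronic energy above the complex of the two partners at B3LYP-D3(BJ)/def2-SVP in the gas phase. The second entry is a 4.0 kcal/mol barrier in electronic energy above the complex of the two partners at B3LYP-D3(BJ)/6-31G(d)//B3LYP-D3(BJ)/def2-SVP in the gas phase. The third entry is a 5.7 kcal/mol barrier in electronic energy above the complex of the two partners at B3LYP/6-31G(d)//B3LYP-D3(BJ)/def2-SVP in the gas phase. The fourth entry is a 3.2 kcal/mol barrier in electronic energy above the complex of the two partners at PBE0-D3(BJ)/def2-SVP//B3LYP-D3(BJ)/def2-SVP in the gas phase. The fifth entry is a 7.8 kcal/mol barrier in electronic energy above the complex of the two partners at M06-2X/def2-TZVP//B3LYP-D3(BJ)/def2-SVP in the gas phase.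

And what separates the two ends of the path? Go through the levels once again. You begin with a reaction energy that comes to -52.3 kcal/mol in electronic energy between the minima at the two ends of the path at B3LYP-D3(BJ)/def2-SVP in the gas phase. The second entry is a reaction energy that comes to -53.7 kcal/mol in electronic energy between the minima at the two ends of the path at B3LYP-D3(BJ)/6-31G(d)//B3LYP-D3(BJ)/def2-SVP in the gas phase. The third entry is a reaction energy that comes to -51.4 kcal/mol in electronic energy between the minima at the two ends of the path at B3LYP/6-31G(d)//B3LYP-D3(BJ)/def2-SVP in the gas phase. The fourth entry is a reaction energy that comes to -63.3 kcal/mol in electronic energy between the minima at the two ends of the path at PBE0-D3(BJ)/def2-SVP//B3LYP-D3(BJ)/def2-SVP in the gas phase. The series closes with a reaction energy that comes to -56.2 kcal/mol in electronic energy between the minima at the two ends of the path at M06-2X/def2-TZVP//B3LYP-D3(BJ)/def2-SVP in the gas phase.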